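What is "the barrier" of the step `C1C[C@@H](C(N)=O)[N:5](CC2=C(C(O)=O)N3C(=O)[C@@H]([C@H]3S2)[C@H](O)C)C1.C[CH2:7][Br:9]>>C[C@@H](O)[C@H]1C(=O)N2C(C(=O)O)=C(C[N@+:5]3([CH2:7]C)CCC[C@H]3C(N)=O)S[C@H]12.[Br-:9]`, and which numbers can be quoted for it?

N5-C7 forms and C7-Br9 breaks. As drawn, the step is a displacement of halide from an alkyl halide by a tertiary amine. N5 is the nitrogen of the five-membered ring that carries the primary amide group, and a methylene group joins it to the sulfur-containing ring of the substrate. C7 is the methylene carbon of the bromoethane and bears Br9. In the product N5 is bonded to four carbon atoms and has a formal positive charge, and Br9 stands apart as bromide.

How high is the saddle point between the two sides? In which kind of energy is that height given? From which zero is it counted?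

The answer needs a convention: barriers count from the separate molecules, in gas-phase electronic energy, where nothing else is named. A neural network potential named OrbMol v2 supplied the coordinates and energies. The step has a 28.1 kcal/mol barrier in electronic energy above the separated molecules. A single initial conformer lies behind the barrier.

Now the kind of energy. The next kind available here is free energy, with the low modes treated after Grimme. That treatment counts each vibration as something between an oscillator and a free rotor, and the softer the vibration, the closer to the rotor. Free energy (low modes after Grimme, 1 atm and 298 K) in place of electronic energy lifts the barrier counted from the isolated molecules by 15.4 kcal/mol. With that, this step has a 43.5 kcal/mol barrier in free energy above the separated molecules.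

Now the zero. Two partners offer two choices: the substrate and the bromoethane counted apart, or the two held in the one structure that they form. From the two partners' complex the electronic barrier is 8.4 kcal/mol higher than from the isolated molecules. This second count gives the step a 36.5 kcal/mol barrier in electronic energy above the complex of the two partners. In free energy, the same count gives a 38.1 kcal/mol barrier in free energy above the partners' complex. The potential mimics ωB97M-V/def2-TZVPD.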